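Student: how do I work out what happens when this amino ketone falls apart, and what it costs?

Let us put that as a proper problem. Take the step `C[C:9](=O)[C@H:3](N)[CH2:6]O>>N/[CH:3]=[CH:6]\O.C[CH:9]=O`. The level is B3LYP-D3/TZVP in the gas phase and the energies are given in electronic energy, unless something else is named; a barrier is counted from the reactant as the data set optimised it on its own. The energies are the RGD1 data set's own, at B3LYP-D3/TZVP; the set assigned the saddle point to this reaction with a trained classifier and reports no path followed from it at a DFT level; bond orders and charges are ours, at B3LYP-D3(BJ)/def2-SVP on the data set's geometries. How high is the barrier, and what is the reaction energy?

Begin with the reactant, `C[C:9](=O)[C@H:3](N)[CH2:6]O`. The acetyl carbon C9 is bonded to C3, which carries the amino group. C3 is bonded in turn to C6, which carries the hydroxyl group and the hydrogen H6. Now look at the products. One is `N/[CH:3]=[CH:6]\O`, in which C3 and C6 are joined by a double bond. The other is `C[CH:9]=O`, in which C9 holds the former H6 where it used to hold C3.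

Comparing the pictures gives the list of changes. C3-C9 breaks. C6-H6 breaks. C9-H6 forms. C3-C6 rises to a double bond. The four atoms C9, C3, C6 and H6 make up a ring of four at the saddle point, and H6 sits between C6 and C9 there.

That leaves several questions open. Where does H6 stand between its two carbons? How much of the carbon-carbon bond to the acetyl group remains? How evenly do the bonds share the change? And what does such a four-membered arrangement cost?

On the position of the hydrogen, the calculation gives this geometry: C9-H6 at the transition state, 1.25 Å, is shorter than C6-H6, 1.68 Å. For the acetyl bond the calculation gives a C3-C9 distance of 1.71 Å at the transition state.

To judge how far each bond has changed we need bond orders, and a word on their meaning: the bond orders are of Wiberg's kind, in the IAO basis and the charges are IAO charges, at B3LYP-D3(BJ)/def2-SVP on the data set's geometries. For the two bonds that break, the bond order of C3-C9 at the transition state, 0.70, is larger than that of C6-H6, 0.24. In shares of the change, C6-H6 has made 75% of its change in bond order at the transition state, and C9-H6 has made 68% of its change in bond order. For the carbon-carbon bond, C3-C9 has made 26% of its change in bond order. The calculation also finds that C9-H6 is further along than C3-C9 at the transition state, and that at the transition state, C6-H6 is further along than C3-C9. What of the bond that becomes double in the product? The calculation gives a C3-C6 bond order of 1.08 at the transition state. How even is the whole picture? The calculation gives a synchronicity of 0.73 at the transition state, and on average the three forming and breaking bonds stand at 56% of their change in bond order at the transition state.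

Now the energies. For the climb the calculation gives a barrier of 73.3 kcal/mol in electronic energy at B3LYP-D3/TZVP in the gas phase (above the reactant as the data set optimised it on its own). For the balance between the two sides it gives a reaction energy of 25.0 kcal/mol in electronic energy at B3LYP-D3/TZVP in the gas phase (between the molecules of the two sides, each as the data set optimised it on its own). For the way back, where the aldehyde and the enol-amine recombine, it gives a reverse barrier of 48.3 kcal/mol in electronic energy at B3LYP-D3/TZVP in the gas phase (above the separate products, each as the data set optimised it on its own).

Answer: a barrier of 73.3 kcal/mol in electronic energy at B3LYP-D3/TZVP in the gas phase (above the reactant as the data set optimised it on its own); a reaction energy of 25.0 kcal/mol in electronic energy at B3LYP-D3/TZVP in the gas phase (between the molecules of the two sides, each as the data set optimised it on its own).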